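In `CC(=O)OC[C:1](=[CH2:6])[CH2:7][S@@:3](C)=[O:2]>>CC(=O)OC[C:1]([CH2:6][O:2][S:3]C)=[CH2:7]` the bond to be made is C6-O2 and the bond to be broken is C7-S3. The step drawn here, read from left to right, is a [2,3]-sigmatropic rearrangement of an allylic sulfoxide or selenoxide (the Mislow-Evans type).

What is the starting molecule? In `[CH2:6]=[C:1](COC(C)=O)[CH2:7][S@@:3](C)=[O:2]`, C1 is the central carbon of the allyl unit and has three carbon neighbours. C6 is a terminal methylene joined to C1 by a double bond, C7 is a methylene that carries the sulfur, and the third neighbour is a methylene that carries the acetate ester through its oxygen. S3 bears a methyl group, C7 and O2. O2 is drawn doubly bonded to S3, and S3 is drawn as a stereocentre.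

What else changes among the reacting atoms? C1-C7 rises to a double bond. C6-C1 drops to a single bond. S3-O2 drops to a single bond. The reacting atoms are C6, C1, C7, S3 and O2, and at the saddle point they form a ring of five atoms.

What stays as it was? The methyl group stays on S3, and the ester side chain stays on C1. No bond of the acetate group changes.

What is new in the product? In `[CH2:7]=[C:1]([CH2:6][O:2][S:3]C)COC(C)=O`, O2 bears C6 and S3, which gives a sulfenate ester. S3 has two neighbours, O2 and the methyl group, and is drawn with no stereocentre. C7 is the new terminal methylene on C1.

Electronic energies in the gas phase, barriers from the reactant at its lowest located minimum; both levels on geometries from B3LYP-D3(BJ)/def2-SVP. 16.1 kcal/mol at B3LYP-D3(BJ)/def2-SVP, 29.2 kcal/mol at ωB97M-V/def2-TZVP: this step's barrier moves by +13.1 kcal/mol between the two. Its class, 114 steps computed alike, has a median of +12.1 kcal/mol for that change, with eight of ten from +7.4 kcal/mol to +13.5 kcal/mol: this step lies inside that span. A next step of this class computed alike: its barrier at B3LYP-D3(BJ)/def2-SVP plus the class's median, give or take 4.7 kcal/mol, is what to expect at ωB97M-V/def2-TZVP: it held in eight of ten or more of these steps. On this step itself 16.1 kcal/mol with the median added gives 28.2 kcal/mol, 1.0 kcal/mol from the 29.2 kcal/mol at ωB97M-V/def2-TZVP: within that allowance; taken as it is, the barrier at B3LYP-D3(BJ)/def2-SVP misses that at ωB97M-V/def2-TZVP by 13.1 kcal/mol; this step is one of the 114 steps counted.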